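`C/C(C1OCCO1)=[C:1]1\[CH2:5][C:3](=O)[O:7]1`

C3 carries a carbonyl oxygen and C1 an exocyclic carbon-carbon double bond in the reaction as drawn, `C/C(C1OCCO1)=[C:1]1\[CH2:5][C:3](=O)[O:7]1>>CC(C1OCCO1)=[C:1]=[O:7].O=[C:3]=[CH2:5]`. The step drawn here, read from left to right, is a [2+2] cycloreversion of a 4-alkylidene beta-lactone to two ketenes. The reactant `C/C(=[C:1]1\[CH2:5][C:3](=O)[O:7]1)C1OCCO1` contains a four-membered lactone ring. Within it, C1 is bonded to the ring oxygen O7 and to the methylene carbon C5, and C3 links C5 to O7. The outer alkene carbon on C1 bears a methyl group and a dioxolane ring, attached through the acetal carbon that stands between the two dioxolane oxygens. C5 bears two hydrogens. C1-C5 breaks, and C3-O7 breaks. O7-C1 rises to a double bond in the substituted ketene `CC(=[C:1]=[O:7])C1OCCO1`, with C1 as its central carbon and the methyl group and the dioxolane ring on its terminal carbon. C5-C3 rises to a double bond in the parent ketene `[CH2:5]=[C:3]=O`, with C3 as its central carbon and C5 as its methylene end. Every barrier here is an electronic energy at B3LYP-D3(BJ)/def2-SVP; each barrier stands above the reactant at its lowest located minimum; a solvent model enters by single points alone, on the geometries optimised in the gas phase. For this step a barrier of 49.5 kcal/mol in the gas phase stands beside one of 46.2 kcal/mol in a conductor-like polarizable continuum model of toluene, and the shift is -3.3 kcal/mol. Looking at all 55 counted steps of this class, the shift of the barrier has -2.5 kcal/mol as its median and -3.6 kcal/mol to -1.5 kcal/mol as the span of eight in ten; this step, itself counted, lies within that span. Where a further step of this class comes in, the class's rule gives that step's barrier in the conductor-like model of toluene as the one in the gas phase less 2.5 kcal/mol; the margin on that is 1.1 kcal/mol, the span's greatest distance from the median; the margin speaks of the shift alone and leaves open whether the continuum model is right. On the present step 49.5 kcal/mol less 2.5 kcal/mol comes out at 47.0 kcal/mol; the barrier computed in the conductor-like model of toluene is 46.2 kcal/mol; the two lie 0.8 kcal/mol apart, inside the margin; without the 2.5 kcal/mol of the rule the gap is 3.3 kcal/mol.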